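Bonds first, and I read them off the step itself: `[RhH2+:4]<-1(<-[CH:5](=[CH2:6]1)[C@H]([C@]1(O)C(=O)C=C(C(=O)[C@H]1O)OC)c1ccccc1)(<-[OH]C)(<-[P:1](C)(C)C)<-[P:2](C)(C)C>>[RhH+:4](<-[P:2](C)(C)C)([C@@H:5]([C@H]([C@]1([C@@H](C(=O)C(OC)=CC1=O)O)O)c1ccccc1)[CH3:6])(<-[OH]C)<-[P:1](C)(C)C`. C6-H4 forms while Rh4-H4 and Rh4-C6 turn into an agostic contact. Coordinates and energies stem from OrbMol v2, which is a neural network potential. Arrows in the drawing mark ligand atoms that lend electrons to the metal, and arrows from neighbouring carbons stand for one side-on hold. At the start Rh4 holds two trimethylphosphine ligands and methanol. I also count another hydride on Rh4, and the alkene C5-C6 sits side-on. Its inner carbon C5 carries a carbon with a phenyl group and a ring with hydroxy, methoxy and ketone groups. In the end form I see C5 as a secondary alkyl on Rh4, with C6 now a methyl group. The change drawn is an insertion of an alkene into one rhodium-hydrogen bond of a cationic dihydride. The complex carries a single positive charge in all, and no counterion was included. One arrangement of the ligands was computed. This is one step of the cycle, from a complex taken as formed. The alkene starts lined up with the bond from Rh4 to H4, so no turn is in the barrier.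

A blind forecast came first, and it saw the drawing, the kind of step and a note on the starting form, and no number. The forecaster reasoned that the cationic metal was electrophilic enough to hold the alkene well, while the electron-rich phosphines and the remaining hydride left the metal-hydrogen bonds soft and hydridic, so H4 ought to migrate easily. The alkene already lay lined up with that bond, so the forecaster judged that little reorganisation was needed and placed the barrier between low and middling. It then pushed the estimate up a little, as putting the metal on internal C5 drove the phenyl group and the dense ring towards the phosphines, and nothing in an unactivated alkene stabilised the developing alkyl. On the energy of the step, it counted a new carbon-hydrogen bond and a metal-carbon sigma bond against the lost metal-hydrogen bond and alkene pi bond, and it called the step downhill. Against that it weighed the donor lost by the metal, and it judged that an agostic contact from the new methyl group, or a nearby oxygen or arene contact, would recover part of the loss. At the saddle point it pictured H4 still near the metal, in a ring of metal, H4, C6 and C5, with the metal-hydrogen bond stretched only in part.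

Now I turn to the calculation. OrbMol v2 aims to copy ωB97M-V/def2-TZVPD; a small network trained at this level on like steps corrected the electronic energies. The electronic energies contain no zero-point energy, while a hydrogen moves in this step. Gas-phase electronic energy is meant, counted from the first minimum. I get a 2.0 kcal/mol barrier. One initial conformer underlies the barrier. The guess for the barrier, 9.0 kcal/mol, was 7.0 kcal/mol too high. The end lies 3.5 kcal/mol below the start. The guess for the end minus the start, -5.0 kcal/mol, was 1.5 kcal/mol too low. I also read a barrier of 5.5 kcal/mol for the way back. In one direction, forward or back, the barrier lies near the method's error.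

I follow the hydrogen next. Rh4-H4 moves from 1.57 Å at the start to 1.62 Å in the transition structure and to 1.83 Å at the end. For Rh4-H4 at the transition state the forecast was 1.70 Å, 0.08 Å too long. Rh4-C6 passes from 2.25 Å through 2.23 Å at the transition state to 2.30 Å. Then I watch the alkene and the phosphines. C5-C6 is 1.38 Å at the start, 1.42 Å at the saddle point and 1.49 Å at the end. Rh4-C5 runs from 2.17 Å at the saddle to 2.07 Å at the end. Rh4-P1 goes from 2.39 Å at the start to 2.33 Å in the transition structure and to 2.23 Å at the end. Rh4-P2 stands at 2.32 Å at the saddle point, against 2.28 Å at the start and 2.37 Å at the end. The last thing I check is the new bond. The saddle-point length of C6-H4 is left out, as the method fixes it less well. At the end C6-H4 stands at 1.19 Å. The drawing omits it, but at the end H4 and C6 are still held by Rh4, an agostic contact.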